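`F[C:9]([CH:6]=[CH2:8])=[CH2:3].CO/[CH:5]=[CH:7]/C=O>>CO[C@@H:5]1[CH2:8][CH:6]=[C:9](F)[CH2:3][C@H:7]1C=O`

`F[C:9]([CH:6]=[CH2:8])=[CH2:3].CC/[CH:5]=[CH:7]/C=O>>CC[C@H:5]1[CH2:8][CH:6]=[C:9](F)[CH2:3][C@@H:7]1C=O`

Read from left to right, both reactions drawn here are of one class: each is a Diels-Alder reaction.

The two structures differ in a single place, the group on C5: a methyl linked through oxygen in the methoxy member, a two-carbon chain in the ethyl member. Everything else in the drawings is common to both reactions. The diene in each is one fluorinated molecule, a chain of four carbons, C3, C9, C6 and C8, with double bonds C9-C3 and C8-C6 and a fluorine on C9. Its partner is an unsaturated aldehyde: C5 and C7 are joined by a double bond, drawn trans, and a formyl group stands on C7. Two bonds form, C8-C5 and C3-C7, and none breaks. C5-C7, C9-C3 and C8-C6 each drops to a single bond, and C6-C9 rises to a double bond. The changed group stands directly on a reacting atom: C5 gains the new bond to C8, and its neighbour C7, bearing the formyl group, gains the new bond to C3. Each product is a cyclohexene, a ring of six carbons, C5, C8, C6, C9, C3 and C7, with its double bond at C6-C9, the fluorine on C9, the formyl group on C7, and on C5 the methoxy group in the methoxy member and the ethyl group in the ethyl member.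

Which barrier is the lower is said only for gaps over 1.0 kcal/mol; the barriers are told in electronic energy, in the gas phase; the two barriers have one kind of zero: the separated molecules; both levels are asked on one set of geometries, optimised at B3LYP-D3(BJ)/def2-SVP.

At M06-2X/def2-TZVP one finds a barrier of 24.2 kcal/mol for the methoxy member and of 19.7 kcal/mol for the ethyl member; the gap is 4.5 kcal/mol, and the lower barrier is the ethyl member's.

At ωB97M-V/def2-TZVP the calculation gives 24.9 kcal/mol for the methoxy member and 20.4 kcal/mol for the ethyl member; between the two lies a gap of 4.5 kcal/mol, the ethyl member being the lower.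

The change from M06-2X/def2-TZVP to ωB97M-V/def2-TZVP moves the methoxy member's barrier by +0.7 kcal/mol and the ethyl member's by +0.7 kcal/mol: taken as the ethyl member's barrier less the methoxy member's, the gap is -4.5 kcal/mol before the change and after, no move to the tenth.

Among 3,577 counted pairs that 3,821 reactions of the class form, the sizes of the moves have these medians: 0.8 kcal/mol for a barrier, 0.2 kcal/mol for a gap; for eight of ten gaps the move is 0.3 kcal/mol or less; counted over the 1,957 pairs whose gap is called at M06-2X/def2-TZVP: the same order at ωB97M-V/def2-TZVP in 1,832, the other order in none, too close to call in 125; this pair is one of those counted.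

Should a further pair of this class come up, the estimate of the gap at ωB97M-V/def2-TZVP is the gap at M06-2X/def2-TZVP, to within 0.3 kcal/mol in eight cases of ten; against a gap's 0.2 kcal/mol, a barrier's own median move is 0.8 kcal/mol: twice as much or more; how true either level is lies outside these numbers.

With 0.0 kcal/mol, the move of this pair's gap lies within the 0.3 kcal/mol that eight of ten keep; the ethyl member has the lower barrier at M06-2X/def2-TZVP and at ωB97M-V/def2-TZVP alike: the order holds.

How often such an estimate holds was counted on some computed cases of the class; for further cases it may hold less often.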